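The forecaster thought of the driving force on seeing `COC[C:5]1=[CH:2][C@H:6](c2ccccc2)[N:8]=[N:7][CH2:4]1>>COC[C:5](/[CH:2]=[CH:6]/c1ccccc1)=[CH2:4].[N:8]#[N:7]`. The step drawn here, read from left to right, is a retro-Diels-Alder loss of dinitrogen from a 3,6-dihydropyridazine to a diene.

I read the drawing before anything else. The ring has six atoms: C5, C2, C6, N8, N7 and C4. C5 and C2 share a double bond, and so do N7 and N8. C6 carries the phenyl group and one hydrogen. C5 carries the methoxymethyl group. C2 stands between C5 and C6 and carries one hydrogen. C4 is a plain methylene between C5 and N7. N8 sits on C6 and N7 sits on C4, so each nitrogen is tied to one ring carbon. Two bonds must break: C6-N8 and C4-N7. That frees N7 and N8 as dinitrogen. The carbon chain stays whole, so four carbons remain in a row: C4, C5, C2 and C6. In the product C6-C2 is drawn double and trans, C5-C4 is drawn double as a methylene end, C2-C5 is drawn single, and N7-N8 is drawn triple. The phenyl group stays on C6, so it ends conjugated with the new diene. I commit to that reading.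

Now I follow the forecaster's reasoning. The forecaster reasoned that the loss of dinitrogen should release a great deal of energy. It reasoned that the conjugation of the diene with the phenyl ring should add to that. The forecaster concluded that the transition state should be early. It expected both breaking bonds to stay close to their rest lengths at that point. The forecaster argued that the phenyl group on C6 should delocalize any radical or allylic character at that carbon. It expected C6-N8 to be the longer of the two. The forecaster judged that the ether side chain should do little for C4. It expected C4-N7 to stay the shorter bond. The forecaster reasoned that the stabilization on the product side should hold the barrier down.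

Now I open the calculation. How does the path run? Along the path the bonds change in one stage.

I start with the bond at the phenyl carbon. The calculation has C6-N8 at 1.52 Å at the reactant end of the path and then C6-N8 at 1.89 Å at the transition state. The forecast of 2.25 Å for C6-N8 was 0.36 Å too long.

I note that and move to the methylene end. Here the optimised structures have C4-N7 at 1.51 Å at the reactant end of the path and then C4-N7 at 1.70 Å at the transition state. The forecast of 2.05 Å for C4-N7 was 0.35 Å too long. I set the two side by side. C4-N7 at the transition state, 1.70 Å, is shorter than C6-N8, 1.89 Å.

I want a second measure now. The bond orders are of Wiberg's kind, in the IAO basis and the charges are IAO charges, at B3LYP-D3(BJ)/def2-SVP. For the breaking bonds I find C6-N8 with a bond order of 0.55 at the transition state and C4-N7 with a bond order of 0.70. The carbon skeleton shows C6-C2 with a bond order of 1.24, C5-C4 with a bond order of 1.18 and C2-C5 with a bond order of 1.60. Between the nitrogens sits N7-N8 with a bond order of 2.30.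

Charges come next, atom by atom. The phenyl carbon shows a charge of -0.05 e on C6 at the reactant end of the path and then a charge of -0.08 e on C6 at the transition state. The methylene carbon shows a charge of -0.19 e on C4 at the reactant end of the path and then a charge of -0.20 e on C4 at the transition state. One nitrogen shows a charge of -0.09 e on N7 at the reactant end of the path and then a charge of -0.06 e on N7 at the transition state. The other shows a charge of -0.10 e on N8 at the reactant end of the path and then a charge of -0.08 e on N8 at the transition state.

How far have the breaking bonds come? C6-N8 has covered 41% of the way to its product bond order, and C4-N7 has covered 26% of the way to its product bond order. The two breaking bonds have made 34% of their change in bond order on average. The blind forecast that the transition state would be early holds: this is an early transition state.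

That leaves the energy. What follows is free energy (low modes after Grimme, 1 atm) at ωB97M-V/def2-TZVP on geometries from B3LYP-D3(BJ)/def2-SVP in the gas phase wherever nothing else is named, with each barrier counted from the minimum at the reactant end of the path. The whole step comes to a reaction energy of -45.0 kcal/mol in free energy (low modes after Grimme, 1 atm) between the minima at the two ends of the path at ωB97M-V/def2-TZVP//B3LYP-D3(BJ)/def2-SVP in the gas phase. The climb comes out as a barrier in free energy (low modes after Grimme, 1 atm) above the minimum at the reactant end of the path at ωB97M-V/def2-TZVP//B3LYP-D3(BJ)/def2-SVP in the gas phase that comes to 8.7 kcal/mol. The blind forecast of 24.0 kcal/mol for the barrier in free energy (low modes after Grimme, 1 atm) above the minimum at the reactant end of the path at ωB97M-V/def2-TZVP//B3LYP-D3(BJ)/def2-SVP in the gas phase was 15.3 kcal/mol too high.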